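`C[C:9](=[O:4])[CH:2]=[C:3]=[O:1].C1COC([CH:5]=[O:6])O1>>C[C:9]1=[CH:2][C:3](=[O:1])[O:6][C@@H:5](C2OCCO2)[O:4]1`

`C[C:9](=[O:4])[CH:2]=[C:3]=[O:1].N#Cc1cccc([CH:5]=[O:6])c1>>C[C:9]1=[CH:2][C:3](=[O:1])[O:6][C@H:5](c2cccc(C#N)c2)[O:4]1`

The two reactions shown share their class: either one, taken from left to right as drawn, is a [4+2] cycloaddition of an alpha-oxoketene with a carbonyl compound to a 1,3-dioxin-4-one.

The 1,3-dioxolan-2-yl member and the 3-cyanophenyl member have the same alpha-oxoketene on the left-hand side: C9 bears a methyl group, is double-bonded to O4 and singly bonded to C2; C2 is double-bonded to C3, and C3 is double-bonded to O1. Beside it stands an aldehyde, whose carbon C5 bears one hydrogen and is double-bonded to O6. The right-hand side of each reaction is a single molecule with a six-membered ring of C9, C2, C3, O6, C5 and O4. Two bonds form: O4-C5 and C3-O6. No bond breaks. O4-C9 drops to a single bond, C2-C3 drops to a single bond and C5-O6 drops to a single bond, while C9-C2 rises to a double bond.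

The one group that is changed is attached to C5. In the 1,3-dioxolan-2-yl member it is a five-membered ring with two oxygens, bonded through the carbon between those oxygens. In the 3-cyanophenyl member it is a benzene ring, bonded through a ring carbon, with the cyano group meta to C5. On the left-hand side C5 holds the group beside its hydrogen and O6; on the right-hand side, beside its hydrogen, O6 and O4. The group therefore stands directly on an atom whose bonds change, and the cyano group lies further off.

Only the level changes; the reaction energies stay electronic and in the gas phase; right-hand side less left-hand side, taken between the separate, relaxed molecules of the two sides: that is either member's reaction energy; lower means more negative or less positive, and a lower member is named only where the two differ by more than 1.0 kcal/mol; structures are not part of the comparison: reactants and products are those optimised at B3LYP-D3(BJ)/def2-SVP for both levels. Taken at B3LYP-D3(BJ)/def2-SVP, the reaction energy is -37.8 kcal/mol in the 1,3-dioxolan-2-yl member's case and -29.5 kcal/mol in the 3-cyanophenyl member's; the two differ by 8.3 kcal/mol, with the 1,3-dioxolan-2-yl member the lower. For the reaction energy at ωB97M-V/def2-TZVP the calculation returns -36.0 kcal/mol for the 1,3-dioxolan-2-yl member and -28.7 kcal/mol for the 3-cyanophenyl member; the two differ by 7.3 kcal/mol, with the 1,3-dioxolan-2-yl member the lower. Subtracting the 1,3-dioxolan-2-yl member's reaction energy from the 3-cyanophenyl member's gives the energy of a formal exchange: the 3-cyanophenyl member's reaction forwards, the 1,3-dioxolan-2-yl member's backwards. The shifts from B3LYP-D3(BJ)/def2-SVP to ωB97M-V/def2-TZVP are +1.8 kcal/mol (the 1,3-dioxolan-2-yl member) and +0.8 kcal/mol (the 3-cyanophenyl member): the difference goes from +8.3 kcal/mol to +7.3 kcal/mol, a change of 1.0 kcal/mol. In this class, where 824 pairs of 468 reactions are counted, by size, reaction energies shift by 1.3 kcal/mol in the median and differences change by 0.6 kcal/mol; eight in ten differences change by no more than 1.4 kcal/mol; of 551 pairs with a lower member at B3LYP-D3(BJ)/def2-SVP, that member is still the lower at ωB97M-V/def2-TZVP in 472, the other one in 1, and the call is too close in 78; this pair was itself counted. Looking ahead to the next pair of this class, the difference at B3LYP-D3(BJ)/def2-SVP serves as the estimate at ωB97M-V/def2-TZVP, to within 1.4 kcal/mol eight times out of ten; of the 551 ranked pairs the ranking survives in 472; for a single reaction energy the median shift is 1.3 kcal/mol, two times the difference's 0.6 kcal/mol or more; whether either level is right in itself, these counts do not say. This pair: a change of 1.0 kcal/mol in the difference, within the 1.4 kcal/mol that covers eight pairs in ten; and the 1,3-dioxolan-2-yl member keeps the lower reaction energy from B3LYP-D3(BJ)/def2-SVP to ωB97M-V/def2-TZVP.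

How often such an estimate holds was counted on some computed cases of the class; for further cases it may hold less often.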